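What happens when methanol meets this imine, and how high is the barrier?

Read the groups off the drawing, `C[OH:2].[H]/N=[C:3](/C)[CH:7]=C>>[H]/N=[C:3](/C)[O:2]C.C=[CH2:7]`: O2 bears a methyl group and the hydrogen H2, while C3 bears a methyl group, a double bond to a nitrogen that carries one hydrogen, and C7, the inner carbon of a vinyl group, which bears one hydrogen of its own. A carbon-hydrogen bond forms, a carbon-oxygen bond forms, a carbon-carbon bond breaks and a hydrogen-oxygen bond breaks: this step and the other members of its class, steps that start from two molecules, taken from a public data set and computed anew, share this pattern of bonds. Membership goes by the changing bonds and by which of them share an atom, not by what else the molecules bear; the largest member has 10 non-hydrogen atoms.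

Here the two molecules are methanol and an imine with a vinyl group on its imine carbon. In methanol, O2-H2 breaks, and H2 bonds to C7 in the new bond C7-H2. In the imine, C3-C7 breaks, and O2 bonds to C3 in the new bond O2-C3. At the saddle point, the reacting atoms O2, H2, C7 and C3 form a ring of four atoms. The step gives two molecules. One is ethene, in which C7 now bears two hydrogens beside its double bond to the methylene end. The other is an imidate, in which C3 now bears a methoxy group where the vinyl group stood.

B3LYP-D3(BJ)/def2-SVP, gas phase, for energies, geometries and harmonic frequencies alike; in this class two molecules meet at the saddle point, and both barriers count from the separated molecules. To the electronic barrier is added the change in zero-point energy, the energy that a molecule's vibrations keep even at absolute zero. The electronic barrier of this step, 69.3 kcal/mol, becomes 65.4 kcal/mol with zero-point energy: the correction amounts to -3.9 kcal/mol. Four in five of 66 counted steps of the class show a correction from -4.1 kcal/mol to -1.3 kcal/mol, median -3.2 kcal/mol; this step's correction lies inside that range. On a further step of the class take 3.2 kcal/mol off the electronic barrier and keep a margin of 1.9 kcal/mol: that held in at least four of five counted steps. Tried on this step: 69.3 kcal/mol with 3.2 kcal/mol taken off comes to 66.1 kcal/mol; the calculation gives 65.4 kcal/mol: 0.7 kcal/mol off, inside the margin. With the geometries unchanged, a better level, ωB97M-V/def2-TZVP, gives this step an electronic barrier of 79.0 kcal/mol.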